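Look at the reaction as drawn, `CC(C)C[C-:1]([CH:5]=[CH2:7])[N+:2]#[C:4]C>>CC(C)C[C:1]1=[CH:5][CH2:7][C:4](C)=[N:2]1`, and start with the groups that sit on and next to the reacting atoms. As drawn, from left to right, this step is a 1,5-electrocyclisation of a C-vinyl nitrile ylide.

What do you find at C1? This carbon carries the formal minus charge and has three neighbours: an isobutyl group, the vinyl group through C5, and N2. And at N2? This atom carries the formal plus charge, with C1 bonded on one side and C4 joined by a triple bond on the other. C4 bears a methyl group. In the vinyl group, C5 holds one hydrogen, and C7 is the methylene end, double-bonded to C5. So you can trace an open chain of five heavy atoms through the reactant, running from C4 through N2, C1 and C5 to C7, and the isobutyl and methyl groups hang from it as side groups.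

Which atoms have to meet? Look at the two ends of that chain, C4 and C7. C4-C7 forms, and this one new bond closes a five-membered ring of C1, C5, C7, C4 and N2. What happens to the vinyl double bond? C5-C7 drops to a single bond, and C1-C5 rises to a double bond. The product is a neutral ring: C7 is now a ring methylene, C5 keeps its one hydrogen, C1 keeps its isobutyl group, and C4 keeps its methyl group and has a double bond to N2.

Electronic energies in the gas phase, barriers from the reactant at its lowest located minimum; both levels on geometries from B3LYP-D3(BJ)/def2-SVP. At B3LYP-D3(BJ)/def2-SVP this step's barrier is 13.0 kcal/mol, at ωB97M-V/def2-TZVP 10.0 kcal/mol: a move by -3.0 kcal/mol. Of its class 39 steps are computed alike: for them that move has a median of -2.7 kcal/mol, and eight of ten lie between -3.3 kcal/mol and -2.3 kcal/mol: this step lies inside that span. What to allow for on a next step of this class computed alike: 0.6 kcal/mol around the barrier at B3LYP-D3(BJ)/def2-SVP with the class's median added, as in eight of ten or more of these steps. For this step the sum is 10.3 kcal/mol and the barrier at ωB97M-V/def2-TZVP 10.0 kcal/mol: 0.3 kcal/mol apart, within the allowance; without the median added the miss is 3.0 kcal/mol; this step is itself among the 39 steps counted.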